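At the reactant end of the path every bond is still the one drawn on the left of this scheme: `[CH:6]#[N+:8][CH2-:5].CC[C:4]1=[CH:7]CCCC1>>CC[C@@:4]12CCCC[C@@H:7]1[CH2:5][N:8]=[CH:6]2`. As drawn, from left to right, this step is a 1,3-dipolar cycloaddition of a nitrile ylide to an alkene.

Take the left side atom by atom. The small molecule `[CH:6]#[N+:8][CH2-:5]` is a chain of three heavy atoms. C6 carries one hydrogen and is triple-bonded to N8, N8 has the formal positive charge, and C5 is a methylene end with the formal negative charge. Both ends of the chain are carbons, and each of them has a bond to make. The other molecule, `CC[C:4]1=[CH:7]CCCC1`, is a six-membered carbon ring with one double bond, C4-C7. C4 carries an ethyl group and C7 carries one hydrogen, so the two alkene carbons are different.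

Now the right side. Two bonds form: C6-C4 and C5-C7. C4-C7 drops to a single bond. The atoms C4, C7, C5, N8 and C6 make a five-membered ring, and this ring shares C4 and C7 with the old six-membered ring. C4 ends up with four carbon neighbours, one of them from the ethyl group, and C6 keeps its hydrogen and is double-bonded to N8. What I want to know next is where the top of the climb lies, how high it stands, and how the two new bonds share the work.

For what comes, here the level is B3LYP-D3(BJ)/def2-SVP in the gas phase, energies are told in electronic energy and a barrier is measured from the complex of the two partners, save where something else is named. Bond orders are Wiberg bond orders in the IAO basis and charges are IAO charges.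

The atoms to watch on the path are C4, C5, C6 and C7: at 25% of the stretch of the path in which the bonds change, the electronic energy at B3LYP-D3(BJ)/def2-SVP in the gas phase is 15.4 kcal/mol above the complex of the two partners, with C6-C4 at 2.50 Å (bond order 0.17), C5-C7 at 2.52 Å (0.18).

Where does the transition state lie? 32% of the stretch of the path in which the bonds change lies before the transition state. Early or late is judged here by the bond orders: on average the two forming bonds have come 25% of their way at the transition state (early under 40%, late over 60%), which makes it early; the place on the way, in per cent of the stretch, is a second measure.

How high does the transition state stand? The calculation puts the climb at a 15.8 kcal/mol barrier above the complex of the two partners, in electronic energy at B3LYP-D3(BJ)/def2-SVP in the gas phase. Beside it stands a 17.6 kcal/mol barrier above the complex of the two partners, in electronic energy at ωB97M-V/def2-TZVP//B3LYP-D3(BJ)/def2-SVP in the gas phase.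

Do C6-C4 and C5-C7 change together or one after the other? Along the path C5-C7 and C6-C4 change together.

And at the transition state, which of the two has come further? At the transition state, C5-C7 and C6-C4 are about equally far along.

At which point of the stretch does each new bond reach the middle of its change? C6-C4 is half changed at 51% of the stretch of the path in which the bonds change, and C5-C7 is half changed at 48% of that stretch.

Back to the atoms C4, C5, C6 and C7 once more: at 100% of the stretch of the path in which the bonds change, the electronic energy at B3LYP-D3(BJ)/def2-SVP in the gas phase is 47.2 kcal/mol below the complex of the two partners, with C6-C4 at 1.69 Å (bond order 0.91), C5-C7 at 1.69 Å (0.94).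

The point at 100% of that stretch is not the path's end: its energy stands 12.1 kcal/mol above the minimum at the product end of the path. The calculation finds a reaction energy of -59.3 kcal/mol between the minima at the two ends of the path, in electronic energy at B3LYP-D3(BJ)/def2-SVP in the gas phase. With the geometries unchanged, a better level, ωB97M-V/def2-TZVP, gives this step a reaction energy of -67.3 kcal/mol.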